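Which bonds have to be made and broken, atom by atom? Read the labels in `C[N-:2][N+:7]#[C:5]C(F)(F)F.CO[C@H](C)[CH:8]=[O:6]>>CO[C@H](C)[C@H:8]1[N:2](C)[N:7]=[C:5](C(F)(F)F)[O:6]1`.

The step drawn here, read from left to right, is a 1,3-dipolar cycloaddition of a nitrile imine to a carbonyl group.

Start on the left, where you have two molecules. `C[N-:2][N+:7]#[C:5]C(F)(F)F` is the nitrile imine: a chain of N2, N7 and C5, with a negative formal charge on N2 and a positive one on N7. `CO[C@H](C)[CH:8]=[O:6]` is an aldehyde, with its carbonyl group between C8 and O6.

What is new on the right? Two bonds form: C5-O6 joins the carbon end of the chain to the carbonyl oxygen, and N2-C8 joins the nitrogen end to the carbonyl carbon. And what is gone? No bond breaks outright as drawn. O6-C8 drops to a single bond, and C5-N7, drawn triple on the left, drops to a double bond. The product, `CO[C@H](C)[C@H:8]1[N:2](C)[N:7]=[C:5](C(F)(F)F)[O:6]1`, is one neutral molecule with a five-membered ring of C8, N2, N7, C5 and O6.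

What sits at these atoms? N2 carries a methyl group and C5 a trifluoromethyl group. C8 carries a hydrogen and a carbon side chain, whose stereocentre bears a methyl and a methoxy group. In the product, C8 is drawn as a stereocentre too.

The comparison is of electronic energies in the gas phase; by reaction energy is meant the difference between the separate, relaxed molecules of the two sides; the geometries come from B3LYP-D3(BJ)/def2-SVP and stay the same at both levels. This step's reaction energy reads -50.4 kcal/mol at B3LYP/def2-SVP and -57.0 kcal/mol at B3LYP-D3(BJ)/def2-SVP; that is a shift of -6.6 kcal/mol. Among the 67 steps counted for this class, shifts run from -8.0 kcal/mol to -4.3 kcal/mol in eight cases of ten, with a median of -6.0 kcal/mol; this step is among those counted and lies inside that span. Given a further step of the class, its reaction energy at B3LYP/def2-SVP less 6.0 kcal/mol stands for the one at B3LYP-D3(BJ)/def2-SVP; the margin is 2.0 kcal/mol, that span's farthest reach from its median; the margin tells how well the one level can stand in for the other in this class, not how accurate either is. Applied to this step, the rule turns -50.4 kcal/mol into -56.4 kcal/mol (less 6.0 kcal/mol); the value computed at B3LYP-D3(BJ)/def2-SVP is -57.0 kcal/mol; the difference, 0.6 kcal/mol, is inside the margin.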